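A: Read the reactant first: `COC(=O)O[C:9]1=[C:4](Cl)[C@@H:6]2CC[C@H:5]1[C:2]2=[O:3]`. The six-membered carbocycle holds a double bond between C9 and C4. C9 carries the oxygen of a carbonate group, and C4 carries the chlorine.

B: What sits next to those two carbons?

A: C5 is bonded to C9, and C6 is bonded to C4. Each of these two bridgeheads carries one hydrogen. Two methylene groups link C5 and C6 through the ring. A single carbonyl carbon, C2, spans them as well, with O3 as its oxygen.

B: Then write out the step as drawn.

A: Here it is: `COC(=O)O[C:9]1=[C:4](Cl)[C@@H:6]2CC[C@H:5]1[C:2]2=[O:3]>>COC(=O)O[C:9]1=[CH:5]CC[CH:6]=[C:4]1Cl.[C-:2]#[O+:3]`

B: And its class?

A: As drawn, from left to right, this step is a cheletropic loss of carbon monoxide from a cyclic ketone to a diene.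

B: Which bonds must change to get there?

A: C6-C2 breaks and C5-C2 breaks, so C2 leaves with O3 as `[C-]#[O+]`, and C2-O3 rises to a triple bond. In the ring, C9-C5 rises to a double bond and C6-C4 rises to a double bond, while C4-C9 drops to a single bond. The ring stays six-membered and ends up as `COC(=O)OC1=CCCC=C1Cl`.

B: Do the two substituents move?

A: As drawn, the carbonate oxygen stays on C9 and the chlorine stays on C4.

B: Before any calculation, what would someone holding only these structures say about the height of the barrier?

A: The forecaster reasoned that a conjugated diene and very stable carbon monoxide should keep the barrier down for a step that breaks bonds.

B: Would the two bridge bonds behave alike?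

A: The forecaster argued that they would differ. It reasoned that the ring carbons would turn electron-poor as C2 withdraws its electron pair. The oxygen on C9 should donate a lone pair toward the C5 side, and the chlorine on C4 should withdraw inductively on the C6 side. C5-C2 should therefore loosen before C6-C2.

B: With an intermediate between those two events?

A: The forecaster pictured one smooth event with no intermediate, and it expected a single transition state. It judged that this transition state would be central, because two bonds would both have to lengthen.

B: Now the calculation. On what terms do we read it?

A: Energies are given in electronic energy at B3LYP-D3(BJ)/def2-SVP in the gas phase, unless something else is named, and a barrier is counted from the minimum at the reactant end of the path. The bond orders are of Wiberg's kind, in the IAO basis.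

B: Then watch the bridge. Where do C6-C2 and C5-C2 stand near the start of the stretch in which the bonds change?

A: At 4% of the stretch of the path in which the bonds change the electronic energy at B3LYP-D3(BJ)/def2-SVP in the gas phase is 10.9 kcal/mol above the minimum at the reactant end of the path, with C6-C2 at 1.63 Å (bond order 0.85), C5-C2 at 1.67 Å (0.83).

B: Look next at the same two bridge bonds near the top of the climb.

A: At 49% of that stretch the energy is 34.7 kcal/mol, with C6-C2 at 2.10 Å (bond order 0.39), C5-C2 at 2.13 Å (0.37). At 49% of that stretch the path is not yet at its end: the energy there lies 28.8 kcal/mol above the minimum at the product end of the path. Next comes a reaction energy in electronic energy between the minima at the two ends of the path at B3LYP-D3(BJ)/def2-SVP in the gas phase that comes to 5.9 kcal/mol.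

B: Where exactly does the transition state lie?

A: The transition state lies at 48% of the stretch of the path in which the bonds change. Concerning its position, the blind forecast that the transition state would be central holds: judged by how far the bond changes have come, the transition state is central.

B: And how high is it?

A: The calculation has a barrier of 34.7 kcal/mol in electronic energy above the minimum at the reactant end of the path at B3LYP-D3(BJ)/def2-SVP in the gas phase. Beside it stands a barrier of 37.7 kcal/mol in electronic energy above the minimum at the reactant end of the path at ωB97M-V/def2-TZVP//B3LYP-D3(BJ)/def2-SVP in the gas phase. The blind forecast of 22.0 kcal/mol for the barrier in electronic energy above the minimum at the reactant end of the path at B3LYP-D3(BJ)/def2-SVP in the gas phase lies 12.7 kcal/mol under the calculated value.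

B: Do the two bridge bonds change one after the other?

A: C6-C2 is half changed at 44% of the stretch of the path in which the bonds change, and C5-C2 is half changed at 43% of that stretch. As for the sequence, the blind forecast that C5-C2 would change before C6-C2 along the path does not hold: along the path C5-C2 and C6-C2 change together. The forecast that the path would run in one stage holds: the path runs in one stage.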